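How high is the barrier for this step, and how far have the bonds changed at the saddle point?

Let us begin with what the forecaster could see, and what not. It had the structures, the bonds that change and the question, and it had no number from the calculation. Here is the reaction as drawn: `N(C(C)(C)C)(c1cc2n(cc(c(=O)c2cc1N)C(=O)O)C(C)(C)C)[C:4](=[O:6])[O:1][C:7](C)([CH3:2])C>>C[C:7](=[CH2:2])C.C(n1c2c(c(c(C(O)=O)c1)=O)cc(c(c2)N(C(C)(C)C)[C:4](=[O:1])[OH:6])N)(C)(C)C`

Read left to right, the step is a loss of isobutene from a tert-butyl carbamate.

Read the labels with care. C7 is the carbon of the tert-butyl group that bears O1, and O1 joins C7 to C4. O6 is the carbonyl oxygen on C4, and H2 sits on C2, a methyl carbon of the same tert-butyl group. The O6-H2 bond forms, while C7-O1 and C2-H2 break. In the products, C7-C2 rises to a double bond, O1-C4 rises to a double bond, and C4-O6 drops to a single bond.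

The forecaster pictured a cyclic elimination with O6 taking H2 from C2 and C7-O1 breaking. The forecaster reasoned that C7 is tertiary and can carry cationic character. It reasoned that a tertiary centre tolerates heterolysis well, so C7-O1 should be stretched well beyond its normal length. The forecaster thought that nitrogen donation would enrich the carbonyl oxygen and make it a good internal base. The forecaster inferred the O6-H2 distance at the saddle point from that basicity.

For the barrier, the forecaster reasoned that simple tert-butyl esters give the scale, and that carbamates should be slightly easier because their carbonyl oxygen is more basic. The forecaster thought that the tert-butyl group and the aryl ring on nitrogen would twist the carbamate and reduce nitrogen donation somewhat. It expected the aryl ring to improve the leaving group slightly. The forecaster concluded that these effects would roughly offset one another.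

Now for the calculation. The origin of the structures and energies is a neural network potential, OrbMol v2. The potential was fitted to ωB97M-V/def2-TZVPD. A small network taught on like steps at the potential's target DFT level adjusted the electronic energies and left the geometries unchanged. Throughout, gas-phase electronic energy is meant, counted from the path's first minimum.

The step comes with an energy of reaction of 9.8 kcal/mol between the two end minima, with the products together as one complex. For the step as drawn, the computation yields a 41.9 kcal/mol barrier. The blind guess of 39.0 kcal/mol for the barrier ended up 2.9 kcal/mol too low. One initial conformer underlies the barrier.

Next, the transition state itself. Wiberg bond orders stem from GFN2-xTB. Around C4, the saddle point shows a C4-O6 bond order of 1.33 at the saddle and an O1-C4 bond order of 1.40. Between the two carbons of the coming alkene stands a C7-C2 bond order of 1.35.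

Turn now to the hydrogen on C2. That bond shows a C2-H2 bond order of 0.54. The optimised reactant has C2-H2 of length 1.09 Å at the reactant end of the path, and beside it stands C2-H2 at 1.26 Å at the saddle point.

The bond at C7 comes next, with a C7-O1 bond order of 0.24. The reactant has C7-O1 at 1.46 Å at the reactant end, and the computed saddle point has C7-O1 at 2.14 Å at the saddle point. The guess of 2.30 Å for C7-O1 came out 0.16 Å too long.

That leaves the new bond to H2, which shows an O6-H2 bond order of 0.29. The product carries an O6-H2 length of 0.98 Å at the product end, and the saddle point carries an O6-H2 separation of 1.38 Å at the saddle point. The guess of 1.30 Å for O6-H2 was 0.08 Å too short. The electronic energies hold no zero-point energy, while a hydrogen moves in this step.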